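Look at the two drawn reactions before anything else. In `C/[CH:2]=[CH:8]/C.C[C:1](=[O:6])[O:9][OH:5]>>C[C@@H:2]1[C@@H:8](C)[O:5]1.C[C:1]([OH:6])=[O:9]` the alkene `C/C=C/C` meets the peracid `CC(=O)OO`; in `C/[CH:2]=[CH:8]/Br.C[C:1](=[O:6])[O:9][OH:5]>>C[C@H:2]1[C@H:8](Br)[O:5]1.C[C:1]([OH:6])=[O:9]` the alkene is `C/[CH:2]=[CH:8]/Br`. What is changed? Only the group on C8: a methyl group in one member, a bromine atom in the other. C8 is itself a reacting atom. The bonds C2-O5 and C8-O5 form and close the epoxide ring, H5-O6 forms, and O5-H5 and O5-O9 break. C2 keeps its methyl group in both members.

What would you expect from the structures alone? The forecaster reasoned that the alkene acts as the nucleophile toward the peroxide oxygen, and that the barrier should go with the electron density of the double bond. It reasoned that alkyl groups would feed electron density into the forming bonds. Bromine was expected to pull density away through the sigma framework, and its lone-pair donation was thought to be too weak to make up for that. The forecaster expected the methyl member to have the lower barrier by a clear margin.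

A word on conventions: what follows is electronic energy at ωB97M-V/def2-TZVP on geometries from B3LYP-D3(BJ)/def2-SVP in the gas phase wherever nothing else is named, with each barrier counted from the separated molecules. The blind forecast that the methyl member would have the lower barrier holds: the barrier in electronic energy above the separated molecules at ωB97M-V/def2-TZVP//B3LYP-D3(BJ)/def2-SVP in the gas phase for the methyl member, 21.4 kcal/mol, is lower than that for the bromo member, 27.0 kcal/mol. As to the size of the gap, the blind forecast of 4.0 kcal/mol for the gap by which the methyl member would lie below the other, both barriers taken in electronic energy above the separated molecules at ωB97M-V/def2-TZVP//B3LYP-D3(BJ)/def2-SVP in the gas phase, came out 1.6 kcal/mol too small, which counts as a hit. Stated directly, the barrier in electronic energy above the separated molecules at ωB97M-V/def2-TZVP//B3LYP-D3(BJ)/def2-SVP in the gas phase of the bromo member lies 5.6 kcal/mol above that of the methyl member.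

Now you look at each transition state, and here by bond order is meant the Wiberg bond order in the IAO basis, by charge the IAO charge, at B3LYP-D3(BJ)/def2-SVP. The changed group stands on C8. Which bonds do you ask about at once? The two from O5 to carbon. In the calculation, at the transition state of the methyl member, C2-O5 and C8-O5 are about equally far along. Turn to the other alkene: at the transition state of the bromo member, C2-O5 is further along than C8-O5, and O5-O9 is further along than C8-O5 at the transition state of the bromo member. What of the proton? For one alkene, O5-O9 is further along than O5-H5 at the transition state of the methyl member; for its partner, O5-O9 is further along than O5-H5 at the transition state of the bromo member. What charge sits on the substituted carbon? The computed answer is that the charge on C8 at the transition state of the bromo member, -0.16 e, is more negative than that at the transition state of the methyl member, -0.03 e. Beyond that, the two members are about the same in the mean share of their change in bond order that the several forming and breaking bonds have made, the charge on O5, the charge on H5, the charge on O9, the charge on O6 and the synchronicity, all at the transition state, and the transition state is early in both members. Where does the step end? At the products, the reaction energy in electronic energy between the separate, relaxed molecules of the two sides at ωB97M-V/def2-TZVP//B3LYP-D3(BJ)/def2-SVP in the gas phase for the methyl member, -52.1 kcal/mol, and that for the bromo member, -51.2 kcal/mol, are about the same. At the level of the geometries, the barrier in electronic energy above the separated molecules at B3LYP-D3(BJ)/def2-SVP in the gas phase for the bromo member, 14.8 kcal/mol, is higher than that for the methyl member, 10.5 kcal/mol.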